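Which bonds have to be made and broken in `CC(=O)/[CH:6]=[N+:3](\C)[CH2-:2].CO[C:1](C)=[CH2:9]>>CO[C@:1]1(C)[CH2:2][N:3](C)[C@@H:6](C(C)=O)[CH2:9]1`? C6-C9 and C2-C1 are the two that form, and none of the drawn bonds breaks. C9-C1 and N3-C6 each drop to a single bond.

The step drawn here, read from left to right, is a 1,3-dipolar cycloaddition of an azomethine ylide to an alkene.

What does each partner bring to the step? The ylide `[CH2-:2]/[N+:3](C)=[CH:6]/C(C)=O` has its formal positive charge on N3 and its formal negative charge on C2, with an acetyl group on C6 and a methyl group on N3. The alkene `[CH2:9]=[C:1](C)OC` has a methylene end, C9, and a second end, C1, that bears a methoxy group and a methyl group.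

Which end meets which? As drawn, C6 meets C9 and C2 meets C1, so a ring closes through N3. The product `CO[C@@:1]1(C)[CH2:9][C@H:6](C(C)=O)[N:3](C)[CH2:2]1` is a five-membered ring with one nitrogen, and it carries no formal charge. The saddle point on the way there has the endo shape, with the carbonyl group on C6 s-cis. Endo and exo go by the alkene's methyl group here, and not by its ether group.

How high is that saddle point? The setting, unless another is named: electronic energy, ωB97M-V/def2-TZVP//B3LYP-D3(BJ)/def2-SVP, the gas phase, with a barrier measured from the separated molecules. The calculation finds a 12.0 kcal/mol barrier above the separated molecules, in electronic energy at ωB97M-V/def2-TZVP//B3LYP-D3(BJ)/def2-SVP in the gas phase.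

Is that the one number this saddle point can carry, or do other levels on the same structures give others? Keeping the structures of the saddle point and of the minima on both sides as B3LYP-D3(BJ)/def2-SVP gave them, the barrier in electronic energy above the separated molecules in the gas phase is 8.3 kcal/mol at B3LYP-D3(BJ)/def2-SVP, 17.4 kcal/mol at B3LYP/6-31G(d), 10.1 kcal/mol at PBE0-D3(BJ)/def2-TZVP and 12.0 kcal/mol at ωB97M-V/def2-TZVP.

How far do these values stand from the level that produced the geometries? With B3LYP-D3(BJ)/def2-SVP as the reference, B3LYP/6-31G(d)//B3LYP-D3(BJ)/def2-SVP gives a barrier, counted from the separated molecules, that is 9.1 kcal/mol higher, in electronic energy in the gas phase. Next, with B3LYP-D3(BJ)/def2-SVP as the reference, PBE0-D3(BJ)/def2-TZVP//B3LYP-D3(BJ)/def2-SVP gives a barrier, counted from the separated molecules, that is 1.8 kcal/mol higher, in electronic energy in the gas phase.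

Where does the step lead once the ring has closed? The step has a reaction energy that comes to -44.5 kcal/mol between the minima at the two ends of the path, in electronic energy at ωB97M-V/def2-TZVP//B3LYP-D3(BJ)/def2-SVP in the gas phase. The calculation also gives a reaction energy that comes to -34.5 kcal/mol between the minima at the two ends of the path, in electronic energy at B3LYP-D3(BJ)/def2-SVP in the gas phase.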